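For `[BH3-:5][NH3+:6].C/[N:7]=[CH:4]/C1CCC1>>[BH2:5][NH2:6].C[NH:7][CH2:4]C1CCC1`, which bonds change between the named atoms, and how high is the barrier of the step?

On the left of the arrow, B5 and N6 of the amine borane are joined by a single bond and carry formal charges as drawn, minus on boron and plus on nitrogen. B5 bears H5 and two further hydrogens, N6 bears H6 and two further hydrogens, and no carbon group stands on either atom. In the imine, C4 and N7 are joined by a double bond. N7 bears a methyl group and no hydrogen. C4 bears one hydrogen and a cyclobutyl group, a saturated ring of four carbons joined to C4 through one ring carbon, and that ring carbon carries a hydrogen of its own. Neither atom of the imine bears a formal charge as drawn.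

The step drawn here, read from left to right, is a transfer of two hydrogens from an amine borane to an imine.

One hydrogen comes from each of the two neighbouring atoms of the amine borane. H5 passes from boron to carbon: B5-H5 breaks and H5-C4 forms. H6 passes from one nitrogen to the other: H6-N6 breaks and H6-N7 forms. Two bonds form and two break, and both new bonds end on the atoms of the imine double bond. In the same step, C4-N7 drops to a single bond. No bond of the methyl group or of the ring stands among those that change.

On the right, C4 bears the former H5 as a second hydrogen beside the cyclobutyl group, and N7 bears the former H6 beside its methyl group, so the imine has become an amine. B5 and N6 keep two hydrogens each and carry no formal charges as drawn.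

Counted from the separated molecules; in this class two molecules meet at the saddle point; all at B3LYP-D3(BJ)/def2-SVP, geometries and harmonic frequencies too, as ideal gases at 298.15 K and 1 atm each. A Gibbs free energy of activation adds to the electronic barrier the changes in zero-point energy, thermal enthalpy and, times minus the temperature, entropy. In electronic energy 4.6 kcal/mol, in free energy 14.1 kcal/mol: this reaction's correction comes to +9.5 kcal/mol. By itself the entropy term is +12.0 kcal/mol: two molecules that moved freely are one unit at the saddle point, and that motion is now vibration. Four in five of 51 counted reactions of the class show a correction from +9.1 kcal/mol to +11.7 kcal/mol, median +10.0 kcal/mol; here it lies inside that range. Adding 10.0 kcal/mol to the electronic barrier of each of these reactions gave the one in free energy to within 1.7 kcal/mol in at least four cases in five: the margin to keep. Here: 4.6 kcal/mol plus 10.0 kcal/mol makes 14.6 kcal/mol, against 14.1 kcal/mol computed: 0.5 kcal/mol apart, inside the margin.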